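What has to happen to the bonds in `C[n:8]1[n:2][n:7][c:5](-c2ccc(-c3c(F)c(F)c(F)c(F)c3F)cc2)[n:3]1>>C[N-:8][N+:3]#[C:5]c1ccc(-c2c(F)c(F)c(F)c(F)c2F)cc1.[N:2]#[N:7]`, and how far along its path does the saddle point of this step lie beside the other steps of its class?

Two bonds have to break, C5-N7 and N8-N2, and two bonds that survive have to rise in order, C5-N3 and N2-N7. The step drawn here, read from left to right, is a loss of dinitrogen from a 2,5-disubstituted tetrazole to a nitrile imine.

Let us walk round the reactant slowly, atom by atom. Its ring has five atoms, four nitrogens and one carbon, and they run N8, N2, N7, C5, N3 and back to N8. N8 carries a methyl group, and it is the one ring nitrogen with a substituent. C5 carries an aryl group: a benzene ring joined to C5 and, at the position opposite that link, joined to a pentafluorophenyl ring, which has a fluorine on each of its five free positions. N2, N7 and N3 carry nothing beyond their ring neighbours.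

Now open the ring at the two places named above. With C5-N7 and N8-N2 broken, N2 and N7 stay bonded to each other alone, and this pair leaves as dinitrogen, `[N:2]#[N:7]`. N2-N7 rises to the triple bond drawn there. The other product, `C[N-:8][N+:3]#[C:5]c1ccc(-c2c(F)c(F)c(F)c(F)c2F)cc1`, keeps the remaining atoms in one open chain: the methyl group on N8, N8 joined to N3, N3 joined to C5, and C5 joined to the aryl group. C5-N3 rises to the triple bond drawn in this product. No bond forms between atoms that were apart in the reactant: the step is one molecule coming apart into two.

The formal charges are worth reading off as well. The reactant is drawn with none, whereas the open chain is drawn with a negative charge on N8 and a positive charge on N3, on neighbouring atoms. The aryl group with its pentafluorophenyl ring stays attached throughout, as does the methyl group. At the reacting atoms, then, the methyl group sits directly on N8, the aryl group sits directly on C5, and N3 stands between those two atoms.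

Energies are electronic, at B3LYP-D3(BJ)/def2-SVP in the gas phase, counted from the minimum at the reactant end of the path; how far a bond has come means the share made of its change in Wiberg bond order between the path's two ends. This step's barrier is 44.2 kcal/mol and its reaction energy +25.5 kcal/mol. At the saddle point C5-N7 measures 1.83 Å (bond order 0.50) and N8-N2 measures 2.17 Å (bond order 0.32). On the mean the two breaking bonds have come 69% of their way at the saddle point; the 215 steps of its class computed alike show a median of 68%, eight of ten between 67% and 70%: this step lies at the upper edge of that span, within a point of its end. Up to a reaction energy of +18.9 kcal/mol, their median, these steps make up the less uphill half, with saddle points at a median of 68%; the other half at 68%: within a point of each other: in this class the two halves do not part; this step is of the more uphill half. Beside two other classes computed alike, from the most downhill on, each with its median reaction energy and the median of how far the bonds have come at its saddle points: a diimide reduction of an alkyne, 68 steps: -89.5 kcal/mol, 15%; a [3,3]-sigmatropic rearrangement of an allylic cyanate or thiocyanate to an isocyanate or isothiocyanate, 162 steps: -29.8 kcal/mol, 38%; this step's class, 215 steps: +18.9 kcal/mol, 68%. In this step's class the bonds have come within 2 points of the class's median in eight of ten or more of the steps: so much to allow for on a next step of the class.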